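`COC(=O)[C:9]1=[C:5](OC(C)C)[N:6](C)[C:10](=[O:4])[C:1]1=[O:2]>>COC(=O)[C:9](/[C:5](OC(C)C)=[N:6]/C)=[C:1]=[O:2].[C-:10]#[O+:4]`

`COC(=O)[C:9]1=[C:5](c2ccccc2F)[N:6](C)[C:10](=[O:4])[C:1]1=[O:2]>>COC(=O)[C:9](/[C:5](c1ccccc1F)=[N:6]/C)=[C:1]=[O:2].[C-:10]#[O+:4]`

Read from left to right, both reactions drawn here are of one class: each is a loss of carbon monoxide from a pyrrole-2,3-dione to an imidoylketene.

Single change between the two: the group on C5. The isopropoxy member carries an isopropoxy group there, joined through its oxygen; the 2-fluorophenyl member carries a benzene ring joined through a ring carbon, with fluorine on the ring carbon next to that attachment point. Everything else is shared. Each reactant is built on a five-membered ring of four carbons and one nitrogen. Going round it by labels: C9 is double-bonded to C5, C5 is bonded to N6, N6 to C10, C10 to C1, and C1 closes back to C9. N6 has a methyl group and C9 a methyl ester group; C10 carries O4 as an amide carbonyl, and C1 carries O2 as a ketone carbonyl.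

In both members two bonds break, N6-C10 and C10-C1, and no new bond forms between separate atoms. The ring opens and C10 leaves with O4. In the remaining chain, N6-C5 rises to a double bond, C9-C5 drops to a single bond, and C1-C9 rises to a double bond; in the leaving fragment, C10-O4 rises to a triple bond. C5 belongs to neither breaking bond; it is directly bonded to N6, one end of N6-C10. The products in each member are carbon monoxide and an open-chain imidoylketene, in which C9 carries the methyl ester group and the ketene unit ending in O2, and C5 is an imine carbon still bearing the varied group.

Both members' barriers are counted from the reactant at its lowest located minimum; every barrier below is computed at B3LYP-D3(BJ)/def2-SVP in the gas phase; two barriers that lie 1.0 kcal/mol or less apart count as too close to call; one set of geometries, from B3LYP-D3(BJ)/def2-SVP, serves both kinds of energy, and the harmonic frequencies come from there too; for the free energies every molecule counts as an ideal gas at 1 atm and 298.15 K. The isopropoxy member comes to a barrier of 47.0 kcal/mol in electronic energy, the 2-fluorophenyl member to one of 45.4 kcal/mol: the 2-fluorophenyl member has the lower barrier, by 1.6 kcal/mol. In free energy the barrier is 42.7 kcal/mol for the isopropoxy member and 41.1 kcal/mol for the 2-fluorophenyl member, a gap of 1.6 kcal/mol with the 2-fluorophenyl member as the lower. From electronic energy to free energy the isopropoxy member's barrier moves by -4.3 kcal/mol and the 2-fluorophenyl member's by -4.3 kcal/mol; the gap, the 2-fluorophenyl member's barrier less the isopropoxy member's, stays at -1.6 kcal/mol: unchanged to the tenth. For the 218 pairs counted in this class, which 155 reactions make up, a gap moves by 0.3 kcal/mol in the median where a barrier moves by 4.6 kcal/mol (sizes alone), and by 0.7 kcal/mol or less in eight pairs of ten; where the gap is called in electronic energy, in 152 pairs, the order holds in free energy in 146, turns in none and is too close to call in 6; the count takes in this pair too. When a further pair of the class is taken up, take the gap in electronic energy as the estimate of the gap in free energy, usually to within 0.7 kcal/mol; a barrier by itself moves by 4.6 kcal/mol in the median, at least twice as far as a gap (0.3 kcal/mol); these numbers are on the change of the kind of energy alone, not on how true the harmonic treatment is. For this pair the gap's move is 0.0 kcal/mol: within the 0.7 kcal/mol that covers eight cases of ten; the pair's order holds: the 2-fluorophenyl member has the lower barrier in electronic energy and in free energy.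

How often such an estimate holds was counted on some computed cases of the class; for further cases it may hold less often.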